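`CC[C:6]#[N+:7][CH2-:4].C1COC([C:8]#[N:3])O1`

The bonds to be made are C6-C8 and C4-N3, and no bond has to be broken: `CC[C:6]#[N+:7][CH2-:4].C1COC([C:8]#[N:3])O1>>CC[C:6]1=[N:7][CH2:4][N:3]=[C:8]1C1OCCO1`. The step drawn here, read from left to right, is a 1,3-dipolar cycloaddition of a nitrile ylide to a nitrile. The nitrile ylide is a chain of three heavy atoms, C6, N7 and C4. C6 is triple-bonded to N7, which bears a formal positive charge, and C4 is a methylene carbon with a formal negative charge, singly bonded to N7. An ethyl group sits on C6. The nitrile is a saturated five-membered ring of three carbons and two oxygens, with a cyano group on the ring carbon between the two oxygens. In that cyano group, C8 is the carbon attached to the ring and N3 is the terminal nitrogen. The product side holds a single molecule, in which a new five-membered ring of three carbons and two nitrogens carries the ring with two oxygens as a substituent. The new bond C6-C8 links the carbon with the ethyl group to the carbon with the oxygen ring, and the new bond C4-N3 links the methylene carbon to the former cyano nitrogen. C8-N3 drops to a double bond. C6 and N7 are drawn with a double bond in the product, which carries no formal charges. Electronic energies in the gas phase are used throughout; a reaction energy is the difference between the separate, relaxed molecules of the two sides; the geometries come from B3LYP-D3(BJ)/def2-SVP and stay the same at both levels. This step's reaction energy is -68.2 kcal/mol at B3LYP-D3(BJ)/def2-SVP and -61.7 kcal/mol at B3LYP-D3(BJ)/def2-TZVP: a shift of +6.5 kcal/mol. Among the 39 steps counted for this class, the median shift is +6.0 kcal/mol, with eight of ten between +5.2 kcal/mol and +6.6 kcal/mol; this step is among those counted and lies inside that span. For a further step of this class, the estimate of the reaction energy at B3LYP-D3(BJ)/def2-TZVP is the value at B3LYP-D3(BJ)/def2-SVP plus 6.0 kcal/mol, give or take 0.8 kcal/mol (how far the span above reaches from its median); that margin is on the change of level alone. Worked on this step, -68.2 kcal/mol plus 6.0 kcal/mol makes -62.2 kcal/mol; the calculation at B3LYP-D3(BJ)/def2-TZVP has -61.7 kcal/mol; 0.5 kcal/mol apart, inside the margin. On the same geometries the more reliable ωB97M-V/def2-TZVP gives this step a reaction energy of -70.8 kcal/mol.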